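In `[H]/N=[C:4](\[CH:6]=[CH:8]/C)[N:2](C)O>>[H]/N=[C:4]1\[CH-:6][C@@H:8](C)[N@@+:2]1(C)O`, one bond has to be made, N2-C8, and none has to be broken outright. The steps classed with this one are steps that start from one molecule, taken from a public data set and computed anew; they share one pattern of bonds with it: a carbon-nitrogen bond forms and a carbon-carbon double bond becomes a single bond. The sorting looks at the changing bonds and at which of them share an atom, at nothing beyond in the molecule; the members hold up to 10 non-hydrogen atoms. The reactant is a neutral open chain with no formal charge on any atom. C4 carries three partners: a doubly bonded nitrogen that bears one hydrogen, the nitrogen N2, and the alkene carbon C6. Besides C4, N2 carries a methyl group and a hydroxyl group. C6 and C8 are the two carbons of the double bond; each bears one hydrogen, and C8 carries a methyl group as well. In the step, N2 attacks C8 and C6-C8 drops to a single bond. At the saddle point the reacting atoms form a ring of four atoms. The product holds a four-membered ring made of N2, C4, C6 and C8, closed by the new bond N2-C8. N2 now bears a formal positive charge, with its methyl and hydroxyl groups outside the ring. C6 bears one hydrogen and a formal negative charge. C8 and N2 are stereocentres. On geometries from B3LYP-D3(BJ)/def2-SVP throughout: electronic energies in the gas phase, with barriers from the minimum at the reactant end of the path. The barrier of this step: 53.9 kcal/mol at B3LYP/def2-SVP; 53.2 kcal/mol at B3LYP-D3(BJ)/def2-SVP; the move, -0.7 kcal/mol. For that change the class's median is -0.4 kcal/mol over 96 steps computed alike; eight of ten lie between -1.3 kcal/mol and +0.4 kcal/mol; this step lies inside that span. The class's median move is small, -0.4 kcal/mol, so it is the allowance that counts; what carries over to a next step computed alike is the barrier at B3LYP/def2-SVP plus the class's median, with an allowance of 0.9 kcal/mol, as an estimate of the barrier at B3LYP-D3(BJ)/def2-SVP: in the class itself that held for eight of ten or more of the steps. Taken as it is, this step's barrier at B3LYP/def2-SVP misses the one at B3LYP-D3(BJ)/def2-SVP by 0.7 kcal/mol; with the median added the sum reads 53.5 kcal/mol and misses by 0.3 kcal/mol: within the allowance. The 96 steps counted include this step.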